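`C[C@@H:4]([CH3:2])[N+:5](C)(C)[CH-:6]C#N`

Which bonds have to be made and broken? Three of them, H2-C6, H2-C2 and C4-N5, and you can read them off the reaction as drawn: `C[C@@H:4]([CH3:2])[N+:5](C)(C)[CH-:6]C#N>>C[CH:4]=[CH2:2].C[N:5](C)[CH2:6]C#N`. The step drawn here, read from left to right, is an alpha',beta elimination of a free ammonium ylide over five centres, the ylide carbon taking the beta hydrogen, giving an alkene and a tertiary amine. What do you have on the left? One molecule, the ylide. N5 carries a formal positive charge and four carbon substituents: two methyl groups, C4 and C6. C6 carries the formal negative charge, one hydrogen and the cyano group. C4 carries one hydrogen, a methyl group and C2, a methyl carbon that holds H2. And on the right? Two molecules. H2 passes from C2 to C6: H2-C6 forms and H2-C2 breaks. C4-N5 breaks as well, and C2-C4 rises to a double bond. That gives the alkene `[CH2:2]=[CH:4]C`. The amine is `C[N:5](C)[CH2:6]C#N`, in which C6 holds the former H2, and both formal charges are gone. A barrier is counted from the reactant at its lowest located minimum; every barrier here is an electronic energy at B3LYP-D3(BJ)/def2-SVP; no structure was relaxed in a solvent model: each such model acts on the gas-phase geometries as they are. For this step the calculation gives a barrier of 12.7 kcal/mol in the gas phase and of 16.4 kcal/mol in a conductor-like polarizable continuum model of toluene; the shift with the change of medium is +3.7 kcal/mol. With 35 steps of this class counted, the shift of the barrier has +3.4 kcal/mol as its median and +2.4 kcal/mol to +4.3 kcal/mol as the span of eight in ten; this step belongs to those counted and lies within that span. As for a further step of this class, add 3.4 kcal/mol to the value in the gas phase, and the result estimates that step's barrier in the conductor-like model of toluene; the margin on that is 1.0 kcal/mol, the farthest that the span runs from its median; no error of a continuum model is in that margin, only the spread of the shift. On the present step 12.7 kcal/mol plus 3.4 kcal/mol comes out at 16.1 kcal/mol, while the conductor-like model of toluene gives 16.4 kcal/mol, a distance of 0.3 kcal/mol, inside the margin; had nothing been added, 3.7 kcal/mol would lie between the two. With the geometries unchanged, a better level, ωB97M-V/def2-TZVP, gives this step a gas-phase barrier of 24.5 kcal/mol.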